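How much can a group do to a ring closure when it sits one carbon away from the reacting aldehyde carbon? Take the diene `C=CC(=C)C` and the aldehyde `O=CCc1ccc(F)cc1`, where a 4-fluorophenyl group hangs on the methylene next to the aldehyde carbon. As drawn, the reaction is `C[C:5]([CH:1]=[CH2:4])=[CH2:9].Fc1ccc(C[CH:6]=[O:7])cc1>>C[C:5]1=[CH:1][CH2:4][C@H:6](Cc2ccc(F)cc2)[O:7][CH2:9]1`. The second aldehyde, `CN(C)C(=O)CC=O`, carries dimethylcarbamoyl on that same methylene, and the diene stays as it was. Nothing else is different.

Go through the drawing bond by bond. C4-C6 forms and C9-O7 forms, and these two new bonds close a six-membered ring that holds the oxygen. C6-O7 drops to a single bond, C4-C1 and C5-C9 drop to single bonds, and C1-C5 rises to a double bond. The methylene with the varied group is joined directly to C6, but no bond forms or breaks at that methylene. The varied group sits on it, outside the ring being made.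

Two things are open for anyone planning this chemistry. Does a swap out there alter the barrier at all? And does it reach the new bonds at the transition state?

The setting, unless another is named: electronic energy, ωB97M-V/def2-TZVP//B3LYP-D3(BJ)/def2-SVP, the gas phase, with a barrier measured from the separated molecules. In the calculation, from the dimethylcarbamoyl member to the 4-fluorophenyl member the barrier in electronic energy above the separated molecules at ωB97M-V/def2-TZVP//B3LYP-D3(BJ)/def2-SVP in the gas phase goes down by 1.7 kcal/mol, from 26.5 kcal/mol to 24.8 kcal/mol.

Now the transition states. In each member the reacting atoms form a ring of six atoms, and each is endo. The bond orders are of Wiberg's kind, in the IAO basis, at B3LYP-D3(BJ)/def2-SVP. The methylene with the group is joined to C6, and C4-C6 is the bond to inspect at that end. C9-O7 closes at the oxygen. Does either bond differ in length or progress between the two groups? Side by side, the two members are about the same in the C4-C6 distance, the C9-O7 distance, the share of its change in bond order that C4-C6 has made and the share of its change in bond order that C9-O7 has made, all at the transition state.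

Within one transition state the question changes: which of the two new bonds has come further? C4-C6 is further along than C9-O7 at the transition state of the 4-fluorophenyl member. And where along the path does the saddle point stand? The transition state is central in both members.

The step ends at the ring products `CC1=CC[C@H](Cc2ccc(F)cc2)OC1`, from the 4-fluorophenyl member, and `CC1=CC[C@H](CC(=O)N(C)C)OC1`, from the dimethylcarbamoyl member. How much energy separates each from its starting molecules? On the computed energies, the reaction energy in electronic energy between the separate, relaxed molecules of the two sides at ωB97M-V/def2-TZVP//B3LYP-D3(BJ)/def2-SVP in the gas phase for the dimethylcarbamoyl member, -29.3 kcal/mol, and that for the 4-fluorophenyl member, -29.1 kcal/mol, are about the same.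

Beside the two barriers above, the calculation has a second pair: the barrier in electronic energy above the separated molecules at B3LYP-D3(BJ)/def2-SVP in the gas phase for the 4-fluorophenyl member, 17.6 kcal/mol, is lower than that for the dimethylcarbamoyl member, 20.4 kcal/mol.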